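Which bonds have to be made and which broken, by their atom labels, in this step: `FC(F)[CH2:4][OH:3].C/[N:5]=[CH:2]/c1ccc(Cl)cc1>>FC(F)[CH:4]=[O:3].C[NH:5][CH2:2]c1ccc(Cl)cc1`?

As drawn, from left to right, this step is an uncatalysed transfer of two hydrogens from an alcohol to an imine.

H4-C2 and H3-N5 are the new bonds on the product side, and H4-C4 and O3-H3 are gone. Hydrogen H3 passes from O3 to N5, and hydrogen H4 passes from C4 to C2.

Let us read the left side, starting with the alcohol, `[OH:3][CH2:4]C(F)F`. It is a chain of two carbons. C4 carries the hydroxyl oxygen O3, with H3 on that oxygen. Besides H4, C4 bears one further hydrogen and a difluoromethyl group, whose carbon holds two fluorines and one hydrogen. The imine, `C/[N:5]=[CH:2]/c1ccc(Cl)cc1`, has a double bond between N5 and C2. A methyl group stands on N5. C2 carries one hydrogen and a benzene ring, and that ring has a chlorine para to C2.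

On the right side, the alcohol has become the aldehyde `[O:3]=[CH:4]C(F)F`. C4-O3 rises to a double bond, and C4 carries one hydrogen and the difluoromethyl group. The imine has become the amine `C[NH:5][CH2:2]c1ccc(Cl)cc1`, in which C2-N5 drops to a single bond. N5 now holds the former H3, the methyl group and C2. C2 is now a methylene carbon, bearing the former H4, its original hydrogen and the ring.

The two levels differ in how the energy is computed, not in the structures: the geometries are those of B3LYP-D3(BJ)/def2-SVP; the energies are electronic, in the gas phase; each reaction energy is taken between the separate, relaxed molecules of the two sides. This step's reaction energy reads 8.5 kcal/mol at M06-2X/def2-TZVP and 6.5 kcal/mol at ωB97M-V/def2-TZVP: a shift of -2.0 kcal/mol. For this class (188 counted steps), the shift has a median of -1.2 kcal/mol, eight of ten from -1.6 kcal/mol to -0.9 kcal/mol; this step, not one of those counted, lies under that span. As to a further step of the class, its reaction energy at M06-2X/def2-TZVP less 1.2 kcal/mol stands for the one at ωB97M-V/def2-TZVP; 0.4 kcal/mol is the margin, as far as that span reaches from the median; that margin is on the change of level alone. This step by the rule: 8.5 kcal/mol less 1.2 kcal/mol comes to 7.3 kcal/mol; the calculation at ωB97M-V/def2-TZVP has 6.5 kcal/mol, 0.8 kcal/mol away, outside the margin; taken over unchanged, the value at M06-2X/def2-TZVP would lie 2.0 kcal/mol from the one at ωB97M-V/def2-TZVP.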